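Handed the structures `c1c(-c2oc3c(n2)cccc3)ccc(c1)C[N:8](Cc1ccccc1)CC.[CH3:2][Br:7]>>CC[N@@+:8](Cc1ccccc1)(Cc1ccc(-c2nc3ccccc3o2)cc1)[CH3:2].[Br-:7]`, the forecaster thought that the lone pair on N8 would attack C2 from the back.

As drawn, the step is a substitution of halide by a tertiary amine.

As drawn, N8 carries an ethyl group, a benzyl group and a second benzyl group whose ring bears a benzoxazole. The bromomethane brings one carbon, C2, joined to Br7. Two bonds change: N8-C2 forms and C2-Br7 breaks. In the product N8 bears four carbon groups and a positive charge, and bromide stands apart as an anion.

The forecaster reasoned that two neutral partners would become an ion pair. It expected the growing separation of charge to hold the barrier up. The forecaster judged that the groups on N8 would make it a fairly good nucleophile. It expected the benzyl groups to withdraw slightly by induction. The forecaster argued that the large polarisable ring framework should help to carry the developing positive charge, so the barrier should lie below that of small amines. The remote benzoxazole-bearing ring should act mainly through polarisability. Bromide should be a good leaving group, and that should lower the barrier too. The forecaster reasoned that little favourable contact would be lost between the two partners, and that the free energy correction would add little. The three groups on N8 should resist close approach and should keep the forming bond somewhat long. The forecaster pictured C2-Br7 stretched well beyond its normal length at the saddle point. It pictured N8-C2 as well developed.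

How high does the barrier lie?

A neural network potential named OrbMol v2 gave both geometries and energies.

Energies here have the setting: gas-phase free energy (298 K, 1 atm, low modes after Grimme), with barriers measured from the complex of both partners, save where noted.

For this step the calculation arrives at a 31.7 kcal/mol barrier. The path began from a single initial conformer.

The blind forecast of 21.0 kcal/mol for the barrier proved 10.7 kcal/mol too low.

Now the geometry around C2, which has N8-C2-Br7 at 176° at the saddle.

GFN2-xTB gave the Wiberg bond orders and the charges.

The two changing bonds carry an N8-C2 bond order of 0.37 at the saddle point and a C2-Br7 bond order of 0.57.

Bond lengths come next, and the bond to bromine comes with a C2-Br7 separation of 1.94 Å in the path's first minimum and a C2-Br7 distance of 2.45 Å at the transition state.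

The forecast of 2.48 Å for C2-Br7 was 0.03 Å too long.

On the nitrogen side, the optimised structures have N8-C2 of length 1.97 Å at the transition state and an N8-C2 distance of 1.50 Å at the path's end.

The blind guess of 2.08 Å for N8-C2 at the saddle came out 0.11 Å too long. The potential aims to copy ωB97M-V/def2-TZVPD.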